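`CC[C-:4]([N+:5](C)=[CH2:10])[CH:1]=[C:3](C)[CH3:9]>>CC/[C:4]([N:5](C)[CH3:10])=[CH:1]/[C:3](C)=[CH2:9]`

`C[N+:5](=[CH2:10])[C-:4](C1OCCO1)[CH:1]=[C:3](C)[CH3:9]>>C[N:5]([CH3:10])/[C:4](C1OCCO1)=[CH:1]\[C:3](C)=[CH2:9]`

As drawn, from left to right, either reaction is a [1,6] shift of hydrogen from a methyl group, cis to the dipole on the far carbon of the vinyl group, to the methylene end of a vinyl azomethine ylide, giving an N-methyl-1-aminodiene.

Single change between the two structures: the group on C4 is ethyl in the ethyl member and 1,3-dioxolan-2-yl in the 1,3-dioxolan-2-yl member. That group is a five-membered ring with two oxygens, attached through the carbon between them. Everything else is drawn alike, so the rest of these notes covers both.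

Each reactant is an ylide: N5 carries the formal plus charge, a methyl group and a double bond to the methylene carbon C10, and C4 carries the formal minus charge. C4 is also bonded to C1, and C1 is double-bonded to C3. C3 holds two methyl groups, and C9 is the one that gives up hydrogen.

Bond changes: H9-C9 breaks and H9-C10 forms. In the same step, C9-C3 and C1-C4 each rise to a double bond, while C3-C1 and N5-C10 each drop to a single bond.

Position of the varied group: C4 is an end of C1-C4, and it holds neither H9-C9 nor H9-C10. N5 alone separates C4 from C10, and C1 and C3 separate it from C9.

Each product is a neutral diene, C4=C1 joined to C3=C9, with a dimethylamino group and the varied group both on C4.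

Both members' barriers are counted from the reactant at its lowest located minimum; the energies at both levels rest on the geometries optimised at B3LYP-D3(BJ)/def2-SVP; which barrier is the lower is said only for gaps over 1.0 kcal/mol; all barriers here are electronic energies in the gas phase.

At M06-2X/def2-TZVP one finds a barrier of 9.0 kcal/mol for the ethyl member and of 10.2 kcal/mol for the 1,3-dioxolan-2-yl member; between the two lies a gap of 1.2 kcal/mol, the ethyl member being the lower.

At ωB97M-V/def2-TZVP, the ethyl member has a barrier of 8.2 kcal/mol and the 1,3-dioxolan-2-yl member one of 9.9 kcal/mol; the ethyl member's is the lower by 1.7 kcal/mol.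

The barriers move by -0.8 kcal/mol for the ethyl member and by -0.3 kcal/mol for the 1,3-dioxolan-2-yl member between M06-2X/def2-TZVP and ωB97M-V/def2-TZVP; taken as the 1,3-dioxolan-2-yl member's barrier less the ethyl member's, the gap is +1.2 kcal/mol at M06-2X/def2-TZVP and +1.7 kcal/mol at ωB97M-V/def2-TZVP, a move of 0.5 kcal/mol.

Among 80 counted pairs that 81 reactions of the class form, by size, the median move is 0.4 kcal/mol for a barrier and 0.3 kcal/mol for a gap, and eight gaps of ten move by 0.5 kcal/mol or less; of the 44 pairs whose gap is called at M06-2X/def2-TZVP, the order at ωB97M-V/def2-TZVP is the same in 40, the reverse in none and too close to call in 4; the class's count takes in this pair too.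

With a further pair of the class in view, the gap at M06-2X/def2-TZVP stands for the gap at ωB97M-V/def2-TZVP, give or take 0.5 kcal/mol in eight cases of ten; the barriers themselves move somewhat further: 0.4 kcal/mol in the median against 0.3 kcal/mol, less than twice as far; what is counted is what the change of level does to a pair's gap, not the error of either level.

The gap of this pair moves by 0.5 kcal/mol, which lies within the 0.5 kcal/mol that covers eight cases of ten; and the order stands: the lower barrier is the ethyl member's at M06-2X/def2-TZVP and at ωB97M-V/def2-TZVP.

How often such an estimate holds was counted on some computed cases of the class; for further cases it may hold less often.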